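`O=[N+]([O-])c1cccc(C[C:1]#[CH:7])c1.Cl[B:8](Cl)[Cl:9]`

Notes to self, starting at the reacting atoms. C7 is the alkyne end and carries one hydrogen. C1, the other alkyne carbon, carries a methylene group that ties it to a benzene ring, and a nitro group stands meta to that methylene on the ring. B8 is the boron of boron trichloride, and Cl9 is one of its three chlorines. The step as drawn: `O=[N+]([O-])c1cccc(C[C:1]#[CH:7])c1.Cl[B:8](Cl)[Cl:9]>>O=[N+]([O-])c1cccc(C/[C:1](=[CH:7]/[Cl:9])[B:8](Cl)Cl)c1`. The step drawn here, read from left to right, is a haloboration of an alkyne, boron and the halogen adding to one side over four centres.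

The left side has two molecules. One is the terminal alkyne `[CH:7]#[C:1]Cc1cccc([N+](=O)[O-])c1`, an aryl-substituted propyne, with its nitro group drawn with a positive nitrogen and one negative oxygen. The other is `Cl[B:8](Cl)[Cl:9]`, a neutral boron with three chlorines around it. The right side has one molecule, `O=[N+]([O-])c1cccc(C/[C:1](=[CH:7]/[Cl:9])[B:8](Cl)Cl)c1`, an alkene with boron on one of its carbons and chlorine on the other. Two new bonds appear there: C1-B8 forms and C7-Cl9 forms. One bond is gone: B8-Cl9 breaks, and Cl9 passes from boron to C7. C1-C7 is drawn triple on the left and double on the right. In the product, C1 holds B8, the methylene carbon and C7, with no hydrogen on it. C7 holds Cl9 and one hydrogen. B8 holds C1 and two chlorines. The drawn alkene geometry has B8 and Cl9 cis across C1-C7, with the methylene carbon trans to Cl9.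

The energies are electronic, in the gas phase; by reaction energy is meant the difference between the separate, relaxed molecules of the two sides; the two levels differ in how the energy is computed, not in the structures: the geometries are those of B3LYP-D3(BJ)/def2-SVP. The reaction energy of this step is -21.6 kcal/mol at B3LYP-D3(BJ)/def2-SVP, -18.2 kcal/mol at B3LYP-D3(BJ)/def2-TZVP: a shift of +3.4 kcal/mol. In this class, with 87 steps counted, the shift has a median of +3.3 kcal/mol, eight of ten from +2.4 kcal/mol to +4.2 kcal/mol; this step, one of those counted, lies inside that span. Given a further step of the class, add 3.3 kcal/mol to the value at B3LYP-D3(BJ)/def2-SVP, and the result estimates that step's reaction energy at B3LYP-D3(BJ)/def2-TZVP; 0.9 kcal/mol is the margin, as far as that span reaches from the median; what the margin covers is the shift's spread among the counted steps, not the error of either level. For this step the rule yields -21.6 kcal/mol plus 3.3 kcal/mol, that is -18.3 kcal/mol; the calculation at B3LYP-D3(BJ)/def2-TZVP has -18.2 kcal/mol; the difference, 0.1 kcal/mol, is inside the margin; taken over unchanged, the value at B3LYP-D3(BJ)/def2-SVP would lie 3.4 kcal/mol from the one at B3LYP-D3(BJ)/def2-TZVP.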